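The ring of atoms in which the bonds change can be picked out straight from the reaction as drawn: `CC(C)(C)[C:3]([CH:1]=[CH2:5])=[CH2:9].FC(F)[CH:2]=[O:7]>>CC(C)(C)[C:3]1=[CH:1][CH2:5][O:7][C@H:2](C(F)F)[CH2:9]1`. At the saddle point the reacting atoms form a ring of six atoms; going round it, they are C9, C3, C1, C5, O7 and C2. As drawn, from left to right, this step is a hetero-Diels-Alder reaction of a diene with a heterodienophile. The tert-butyl group stands on C3, and the difluoromethyl group stands on C2, the aldehyde carbon. C9-C2 and C5-O7 are the two new bonds. C2-O7 drops to a single bond, C9-C3 and C1-C5 each drop to a single bond, and C3-C1 rises to a double bond. The transition state is endo, with the difluoromethyl group as the reference group.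

The saddle point and the minima on both sides were optimised at B3LYP-D3(BJ)/def2-SVP, and every other level is a single point on those geometries. As a chemist planning around one barrier, I have two questions. How high is this saddle point? And what happens to that number when the level changes and the structures stay as they are?

The setting, unless another is named: electronic energy, B3LYP-D3(BJ)/def2-SVP, the gas phase, with a barrier measured from the separated molecules.

Start with the level that keeps the dispersion-corrected functional and changes the basis set: with B3LYP-D3(BJ)/def2-SVP as the reference, B3LYP-D3(BJ)/6-31G(d)//B3LYP-D3(BJ)/def2-SVP moves the barrier, counted from the separated molecules, by no more than 1.0 kcal/mol, in electronic energy in the gas phase: the two values count as about the same. The next level keeps the basis set of the geometry and has a different name for its functional: with B3LYP-D3(BJ)/def2-SVP as the reference, B3LYP/def2-SVP//B3LYP-D3(BJ)/def2-SVP gives a barrier, counted from the separated molecules, that is 8.1 kcal/mol higher, in electronic energy in the gas phase. The level after that changes the basis set as well: with B3LYP-D3(BJ)/def2-SVP as the reference, B3LYP/6-31G(d)//B3LYP-D3(BJ)/def2-SVP gives a barrier, counted from the separated molecules, that is 7.2 kcal/mol higher, in electronic energy in the gas phase.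

The last two levels change both the functional and the basis set. With B3LYP-D3(BJ)/def2-SVP as the reference, PBE0-D3(BJ)/def2-TZVP//B3LYP-D3(BJ)/def2-SVP gives a barrier, counted from the separated molecules, that is 2.3 kcal/mol higher, in electronic energy in the gas phase. With B3LYP-D3(BJ)/def2-SVP as the reference, ωB97X-D/def2-TZVP//B3LYP-D3(BJ)/def2-SVP gives a barrier, counted from the separated molecules, that is 8.5 kcal/mol higher, in electronic energy in the gas phase.

Now the barriers themselves, in the same order of levels. The reference value is a barrier of 8.8 kcal/mol at B3LYP-D3(BJ)/def2-SVP in the gas phase, in electronic energy, above the separated molecules. Beside it stands a barrier of 7.8 kcal/mol at B3LYP-D3(BJ)/6-31G(d)//B3LYP-D3(BJ)/def2-SVP in the gas phase, in electronic energy, above the separated molecules. The next entry is a barrier of 16.9 kcal/mol at B3LYP/def2-SVP//B3LYP-D3(BJ)/def2-SVP in the gas phase, in electronic energy, above the separated molecules. After that the calculation arrives at a barrier of 16.0 kcal/mol at B3LYP/6-31G(d)//B3LYP-D3(BJ)/def2-SVP in the gas phase, in electronic energy, above the separated molecules. The fifth entry is a barrier of 11.1 kcal/mol at PBE0-D3(BJ)/def2-TZVP//B3LYP-D3(BJ)/def2-SVP in the gas phase, in electronic energy, above the separated molecules. The row closes with a barrier of 17.3 kcal/mol at ωB97X-D/def2-TZVP//B3LYP-D3(BJ)/def2-SVP in the gas phase, in electronic energy, above the separated molecules.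

What energy change goes with the whole step, from the two open-chain partners to the ring product? The reference value is a reaction energy of -37.7 kcal/mol at B3LYP-D3(BJ)/def2-SVP in the gas phase, in electronic energy, between the separate, relaxed molecules of the two sides. Beside it stands a reaction energy of -37.2 kcal/mol at B3LYP-D3(BJ)/6-31G(d)//B3LYP-D3(BJ)/def2-SVP in the gas phase, in electronic energy, between the separate, relaxed molecules of the two sides. The next entry is a reaction energy of -31.0 kcal/mol at B3LYP/def2-SVP//B3LYP-D3(BJ)/def2-SVP in the gas phase, in electronic energy, between the separate, relaxed molecules of the two sides. After that comes a reaction energy of -30.5 kcal/mol at B3LYP/6-31G(d)//B3LYP-D3(BJ)/def2-SVP in the gas phase, in electronic energy, between the separate, relaxed molecules of the two sides. The fifth entry is a reaction energy of -40.1 kcal/mol at PBE0-D3(BJ)/def2-TZVP//B3LYP-D3(BJ)/def2-SVP in the gas phase, in electronic energy, between the separate, relaxed molecules of the two sides. The row closes with a reaction energy of -35.4 kcal/mol at ωB97X-D/def2-TZVP//B3LYP-D3(BJ)/def2-SVP in the gas phase, in electronic energy, between the separate, relaxed molecules of the two sides.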